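The problem as it is set: `C[CH2:8][N+:5](C)([O-:9])[OH:7]>>C[N:5]=[O:9].C[CH2:8][OH:7]`. How high is the barrier of this step, and where does its transition state lie between the two sides? Barriers are counted from the reactant as the data set optimised it on its own; unless something else is named they are given in electronic energy, in the gas phase, at B3LYP-D3/TZVP. Bond orders and charges are ours, at B3LYP-D3(BJ)/def2-SVP on the geometries of the RGD1 data set; the energies are that set's own, at B3LYP-D3/TZVP; the set assigned the saddle point to this reaction with a trained classifier, and it reports no path followed from it at a DFT level.

I read the structures before anything else. In the reactant N5 carries four groups: an ethyl group through C8, a methyl group, the oxide oxygen O9 and the hydroxyl oxygen O7. N5 has a formal positive charge and O9 a formal negative one. In the products I find a nitroso compound, `CN=O`, and ethanol, `CCO`.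

Which bonds change? C8-N5 breaks. O7-N5 breaks. C8-O7 forms. N5-O9 rises to a double bond. The methyl group stays on nitrogen.

What kind of transition state is this? C8, N5 and O7 are the reacting atoms, and each of them is tied to the other two by a changing bond. So I commit to a ring of three atoms.

Now the height. The forecaster reasoned that a positively charged nitrogen should release the alkyl carbon readily. It reasoned that the oxide oxygen could feed electron density into nitrogen as the bonds break. The nitrogen-oxygen single bond to the hydroxyl group was thought to be weak. Against this, the forecaster judged that a three-centre shift of a saturated carbon should be costly. The forecaster concluded that the easing features would offset part of that cost.

For the climb the calculation gives a barrier in electronic energy at B3LYP-D3/TZVP in the gas phase (above the reactant as the data set optimised it on its own) that comes to 56.8 kcal/mol. On the barrier: the blind forecast of 38.0 kcal/mol for the barrier in electronic energy at B3LYP-D3/TZVP in the gas phase (above the reactant as the data set optimised it on its own) came out 18.8 kcal/mol too low.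

I also want the two sides against each other. The calculation gives a -6.5 kcal/mol reaction energy in electronic energy at B3LYP-D3/TZVP in the gas phase (between the molecules of the two sides, each as the data set optimised it on its own). For the way back it gives a reverse barrier of 63.3 kcal/mol in electronic energy at B3LYP-D3/TZVP in the gas phase (above the separate products, each as the data set optimised it on its own).

Next the triangle itself. The forecaster expected the carbon-nitrogen bond to be well stretched. It reasoned that the nitrogen-oxygen bond should be lengthened somewhat less, since the new carbon-oxygen bond would have to form before the hydroxyl oxygen is released.

The calculation shows C8-O7 at 2.12 Å and C8-N5 at 2.13 Å and O7-N5 at 2.05 Å at the transition state. On the carbon-nitrogen distance: the forecast of 2.05 Å for C8-N5 came out 0.08 Å too short, which counts as a hit. On the nitrogen-oxygen distance: the forecast of 1.85 Å for O7-N5 came out 0.20 Å too short.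

How far has each bond come? I need a measure here: bond orders are Wiberg bond orders in the IAO basis and charges are IAO charges, at B3LYP-D3(BJ)/def2-SVP on the data set's geometries. The triangle has a bond order of 0.36 for C8-O7 at the transition state, and for the two bonds that break, the bond order of C8-N5 at the transition state, 0.35, and that of O7-N5, 0.39, are about the same. The fourth bond stands outside the ring, and the calculation gives it a bond order of 1.67 for N5-O9 at the transition state.

In shares of the change: C8-O7 has made 36% of its change in bond order, and C8-N5 has made 61% of its change in bond order. For the third side of the ring, O7-N5 has made 51% of its change in bond order. On the two bonds at carbon: at the transition state, C8-N5 is further along than C8-O7.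

Where does that place the saddle point? Over the ring, the three forming and breaking bonds have made 49% of their change in bond order on average at the transition state, and the transition state is central. The calculation also gives a synchronicity of 0.86 at the transition state.

The answer: a barrier of 56.8 kcal/mol in electronic energy at B3LYP-D3/TZVP in the gas phase (above the reactant as the data set optimised it on its own); a central transition state.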